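I read the drawing: `O=[S@:8](C1CCCC1)[O:9][CH2:7][C:3]#[CH:4]>>O=[S@@:8](C1CCCC1)([CH:4]=[C:3]=[CH2:7])=[O:9]`. On the left, S8 carries a cyclopentyl group, a doubly bound oxygen and O9. O9 links S8 to the methylene carbon C7. C7 sits next to the alkyne, with C3 bound to it and C4 at the terminal end. On the right, S8 holds C4 and two doubly bound oxygens. So C4-S8 forms and C7-O9 breaks. C3-C7 rises to a double bond. O9-S8 rises to a double bond. C4-C3 goes from triple to double, and that leaves an allene. At the transition state the reacting atoms form a ring of five atoms.

The step drawn here, read from left to right, is a [2,3] rearrangement of a propargyl sulfinate to an allenyl sulfone.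

The forecaster reasoned that a compact intramolecular array would make modest geometric demands. It reasoned that charge separation should push the barrier up somewhat with no solvent around. The forecaster argued that two single bonds to oxygen would be traded for a strong sulfonyl double bond and a carbon-sulfur bond. It expected the allene to take back part of that gain. The forecaster concluded that the step would run clearly downhill.

Now I need a height for the climb, and I fix the count first. Barriers are counted from the reactant at its lowest located minimum; unless something else is named they are given in electronic energy, in the gas phase, at ωB97M-V/def2-TZVP//B3LYP-D3(BJ)/def2-SVP. The calculation gives a 27.3 kcal/mol barrier in electronic energy above the reactant at its lowest located minimum at ωB97M-V/def2-TZVP//B3LYP-D3(BJ)/def2-SVP in the gas phase. The blind forecast of 28.0 kcal/mol for the barrier in electronic energy above the reactant at its lowest located minimum at ωB97M-V/def2-TZVP//B3LYP-D3(BJ)/def2-SVP in the gas phase came out 0.7 kcal/mol too high, which counts as a hit.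

I commit to that as my base and go through the kinds of energy. The same saddle point carries a 26.8 kcal/mol barrier in electronic energy with zero-point energy above the reactant at its lowest located minimum at ωB97M-V/def2-TZVP//B3LYP-D3(BJ)/def2-SVP in the gas phase. Next I write down a 26.1 kcal/mol barrier in enthalpy above the reactant at its lowest located minimum at ωB97M-V/def2-TZVP//B3LYP-D3(BJ)/def2-SVP in the gas phase. Going from electronic energy to enthalpy at B3LYP-D3(BJ)/def2-SVP in the gas phase lowers the barrier, counted from the reactant at its lowest located minimum, by 1.2 kcal/mol. The saddle point also stands at a 27.8 kcal/mol barrier in free energy (harmonic, 1 atm) above the reactant at its lowest located minimum at ωB97M-V/def2-TZVP//B3LYP-D3(BJ)/def2-SVP in the gas phase. With the low modes I note a 27.5 kcal/mol barrier in free energy (low modes after Grimme, 1 atm) above the reactant at its lowest located minimum at ωB97M-V/def2-TZVP//B3LYP-D3(BJ)/def2-SVP in the gas phase.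

The standard state comes next. For a dissolved species, the standard state of a free energy is a concentration of a mole per litre, where a gas is referred to a fixed pressure. The harmonic count on that footing stands at a 27.8 kcal/mol barrier in free energy (harmonic, 1 M) above the reactant at its lowest located minimum at ωB97M-V/def2-TZVP//B3LYP-D3(BJ)/def2-SVP in the gas phase. The low-mode count on that footing is a 27.5 kcal/mol barrier in free energy (low modes after Grimme, 1 M) above the reactant at its lowest located minimum at ωB97M-V/def2-TZVP//B3LYP-D3(BJ)/def2-SVP in the gas phase.

Now the starting point of the count. The path has its own minimum at the reactant end. From there I get a 27.9 kcal/mol barrier in electronic energy above the minimum at the reactant end of the path at ωB97M-V/def2-TZVP//B3LYP-D3(BJ)/def2-SVP in the gas phase.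

Where does the step lead? The path ends with a reaction energy of -0.8 kcal/mol in electronic energy between the minima at the two ends of the path at B3LYP-D3(BJ)/def2-SVP in the gas phase. I also note a reaction energy of -12.6 kcal/mol in electronic energy between the minima at the two ends of the path at ωB97M-V/def2-TZVP//B3LYP-D3(BJ)/def2-SVP in the gas phase. The two sides stand at a reaction energy of -15.2 kcal/mol in electronic energy between the separate, relaxed molecules of the two sides at ωB97M-V/def2-TZVP//B3LYP-D3(BJ)/def2-SVP in the gas phase. The blind forecast of -20.0 kcal/mol for the reaction energy in electronic energy between the separate, relaxed molecules of the two sides at ωB97M-V/def2-TZVP//B3LYP-D3(BJ)/def2-SVP in the gas phase came out 4.8 kcal/mol too low.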